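How high is the barrier of this step, and how far does that number differ from one level of theory to another?

Let us start with the drawing: `C[CH:8]=[O:1].C=[C:9](C)[C:3](C)(O)[OH:4]>>C[C:3](O)=[O:4].C=[C:9](C)[CH:8](C)[OH:1]`. On the left, C8 is the aldehyde carbon, and it carries a methyl group, a hydrogen and O1. C3 carries a methyl group, two hydroxyl groups, one of them O4-H4, and C9. C9 in turn is the inner carbon of a carbon-carbon double bond, with a methyl group of its own and a methylene end. On the right, C9 is joined to C8, the former H4 stands on O1, and C3 is the acid carbon. So two bonds form, C9-C8 and H4-O1, and two break, C3-C9 and O4-H4. C3-O4 rises to a double bond, and C8-O1 drops to a single bond. At the saddle point the reacting atoms C9, C8, O1, H4, O4 and C3 form a ring of six atoms.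

That saddle point and the minima on both sides were optimised at B3LYP-D3(BJ)/def2-SVP, and each other level here is a single point on those same geometries. How high, then, is the saddle point, and what is the energy balance of the whole step? The level is B3LYP-D3(BJ)/def2-SVP in the gas phase and the energies are given in electronic energy, unless something else is named; a barrier is counted from the separated molecules. The calculation gives a barrier of 35.3 kcal/mol in electronic energy above the separated molecules at B3LYP-D3(BJ)/def2-SVP in the gas phase. For the whole step it finds a -16.7 kcal/mol reaction energy in electronic energy between the separate, relaxed molecules of the two sides at B3LYP-D3(BJ)/def2-SVP in the gas phase.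

Now keep the structures and change the level. What does B3LYP/def2-SVP give? On those same geometries the answer is a barrier of 42.6 kcal/mol in electronic energy above the separated molecules at B3LYP/def2-SVP//B3LYP-D3(BJ)/def2-SVP in the gas phase. The balance of the step is then a -17.4 kcal/mol reaction energy in electronic energy between the separate, relaxed molecules of the two sides at B3LYP/def2-SVP//B3LYP-D3(BJ)/def2-SVP in the gas phase. Set against the starting level, going from B3LYP-D3(BJ)/def2-SVP to B3LYP/def2-SVP//B3LYP-D3(BJ)/def2-SVP, in electronic energy in the gas phase, raises the barrier, counted from the separated molecules, by 7.3 kcal/mol.

What do a different functional and a different basis set give, taken together in ωB97M-V/def2-TZVP? Here the computed step has a barrier of 45.6 kcal/mol in electronic energy above the separated molecules at ωB97M-V/def2-TZVP//B3LYP-D3(BJ)/def2-SVP in the gas phase. Its balance comes out as a -16.4 kcal/mol reaction energy in electronic energy between the separate, relaxed molecules of the two sides at ωB97M-V/def2-TZVP//B3LYP-D3(BJ)/def2-SVP in the gas phase. Against the starting level once more, going from B3LYP-D3(BJ)/def2-SVP to ωB97M-V/def2-TZVP//B3LYP-D3(BJ)/def2-SVP, in electronic energy in the gas phase, raises the barrier, counted from the separated molecules, by 10.3 kcal/mol.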